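`FC(F)(F)c1ccc(/[CH:7]=[CH:8]/[CH2:2][SiH3:1])cc1>>FC(F)(F)c1ccc([C@@H:7]([CH:8]=[CH2:2])[SiH3:1])cc1`

`c1coc(/[CH:7]=[CH:8]/[CH2:2][SiH3:1])c1>>c1coc([C@@H:7]([SiH3:1])[CH:8]=[CH2:2])c1`

The two reactions drawn here belong to one class: read from left to right, each is a 1,3-silyl shift of an allylsilane.

The single change between the two structures is the group on C7. In the 4-(trifluoromethyl)phenyl member that group is a six-membered carbon ring with a trifluoromethyl group opposite its point of attachment. In the 2-furyl member it is a five-membered ring with one oxygen atom, attached through a ring carbon next to that oxygen. Both starting molecules are allylsilanes: the silyl silicon Si1 sits on the methylene carbon C2, C2 is bonded to C8, and C8 is joined to C7 by a trans double bond. In both reactions the Si1-C7 bond forms and the Si1-C2 bond breaks. C8-C7 drops to a single bond, and C2-C8 rises to a double bond. The changed group sits directly on C7, an atom that gains a bond to silicon; C2, the atom that gives up its bond to silicon, lies two bonds from C7. Each product is an isomer of its starting molecule, in which C7 carries a hydrogen, the silyl group, the ring group and a vinyl group made up of C8 and C2.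

A barrier means, for both members, the height above the reactant at its lowest located minimum; the numbers compared are electronic energies at B3LYP-D3(BJ)/def2-SVP; which barrier is the lower is said only for gaps over 1.0 kcal/mol; both media use one set of geometries, optimised in the gas phase.

The 4-(trifluoromethyl)phenyl member's barrier stands at 47.5 kcal/mol and the 2-furyl member's at 48.6 kcal/mol in the gas phase, a gap of 1.1 kcal/mol with the 4-(trifluoromethyl)phenyl member as the lower.

In a conductor-like polarizable continuum model of acetonitrile the calculation gives 46.4 kcal/mol for the 4-(trifluoromethyl)phenyl member and 48.3 kcal/mol for the 2-furyl member: the 4-(trifluoromethyl)phenyl member has the lower barrier, by 1.9 kcal/mol.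

The barriers move by -1.1 kcal/mol for the 4-(trifluoromethyl)phenyl member and by -0.3 kcal/mol for the 2-furyl member between the gas phase and the conductor-like model of acetonitrile; with its sign, as the 2-furyl member's barrier less the 4-(trifluoromethyl)phenyl member's, the gap reads +1.1 kcal/mol and then +1.9 kcal/mol: a move of 0.8 kcal/mol.

Taking the counted pairs of the class together, 257 pairs of 198 reactions, a barrier's move has a median size of 1.1 kcal/mol, a gap's move one of 0.3 kcal/mol, and eight of ten gaps move by no more than 0.9 kcal/mol; among the 166 pairs with a called gap in the gas phase the order is the same in the conductor-like model of acetonitrile for 160, the other way round for none and too close to call for 6; the count takes in this pair too.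

Should a further pair of this class come up, the gap in the conductor-like model of acetonitrile is usually found within 0.9 kcal/mol of the gap in the gas phase; a barrier by itself moves by 1.1 kcal/mol in the median, at least twice as far as a gap (0.3 kcal/mol); the 0.9 kcal/mol comes from the spread of the gaps' moves and says nothing of the error of the continuum model.

Here the gap moves by 0.8 kcal/mol, which is within the allowance of 0.9 kcal/mol; the pair's order holds: the 4-(trifluoromethyl)phenyl member has the lower barrier in the gas phase and in the conductor-like model of acetonitrile.

How often such an estimate holds was counted on some computed cases of the class; for further cases it may hold less often.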